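Which groups sit on the reacting atoms of `COC[C@@H:2]1[CH2:6][C:5](OC)=[N:8]1>>COC/[CH:2]=[N:8]/[C:5](OC)=[CH2:6]`? C2 bears a methoxymethyl group and one hydrogen, and it is a stereocentre as drawn. C5 bears a methoxy group and no hydrogen. C6 is a methylene carbon with two hydrogens, and N8 bears neither a hydrogen nor a substituent.

How are these atoms joined in the reactant? The reactant is a ring of four atoms: C2, C6, C5 and N8, in that sequence around the ring. C2 is bonded to C6 and to N8, and C5 is bonded to C6 and to N8. The one double bond of the ring joins C5 to N8.

Which connection is lost? The product is an open chain, with C6, C5, N8 and C2 in a row. The two ends of that chain, C6 and C2, are neighbours in the reactant. So C6-C2 breaks and the ring opens. No new bond joins two atoms that were apart.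

What becomes of the remaining ring bonds? C6-C5 rises to a double bond. N8-C2 rises to a double bond. C5-N8 drops to a single bond. The product thus has two double bonds, C6-C5 and N8-C2, with the single bond C5-N8 between them.

What stays as it was? No hydrogen changes its atom, and reactant and product are isomers. The methoxy group remains on C5, now a carbon of a double bond, and C6 ends as a methylene end of the chain. The methoxymethyl group remains on C2, which has three neighbours in the product and is a stereocentre no longer.

No structure was relaxed in a solvent: each number there rests on single points at the gas-phase geometries and is set against the gas phase; energies are electronic, at B3LYP-D3(BJ)/def2-SVP, the barrier counted from the minimum at the reactant end of the path; 0.5 kcal/mol or less counts as about the same.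

The calculation finds a barrier of 34.2 kcal/mol in the gas phase for this step.

With the conductor-like model, acetonitrile raises the barrier by 0.8 kcal/mol; toluene raises it by 0.4 kcal/mol: the second counts as about the same as in the gas phase.

With SMD, acetonitrile raises the barrier by 1.6 kcal/mol; toluene raises it by 1.0 kcal/mol.

Between the conductor-like model and SMD the barrier differs most for acetonitrile: by 0.8 kcal/mol, SMD's being the higher.

The charges are IAO charges.

The labelled atoms are the ring atoms of the reactant as drawn, C2, C6, C5 and N8: at them C6-C2 breaks, C6-C5 rises to a double bond, N8-C2 rises to a double bond and C5-N8 drops to a single bond.

Signs aside, the labelled atoms bear 0.14 e more charge at the transition state than at the reactant end of the path.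

In every 100 steps computed alike whose labelled atoms bear over 0.10 e more charge, signs aside, at the transition state, acetonitrile in the conductor-like model lowers the barrier in 64, raises it in 15 and leaves it about the same in 21: this step belongs to the 15 with the higher barrier; in SMD acetonitrile raises this step's barrier.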